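`N#CC[C:2]1=[CH:9][CH2:5][CH2:8]1`

How does the barrier for opening a cyclobutene respond when the group on C2 is a 3-cyanophenyl group and not a cyanomethyl group?

Good question; start with what is drawn. The two reactants are `N#CC[C:2]1=[CH:9][CH2:5][CH2:8]1` and `N#Cc1cccc([C:2]2=[CH:9][CH2:5][CH2:8]2)c1`. Each has a four-membered ring of C2, C9, C5 and C8, with a double bond between C2 and C9. The group that varies stands on C2. In the cyanomethyl member a saturated carbon joins C2 to the cyano group, while in the 3-cyanophenyl member a benzene ring is bonded directly to C2 and carries the cyano group at its meta position. Now write out the step for one member: `N#CC[C:2]1=[CH:9][CH2:5][CH2:8]1>>N#CC[C:2]([CH:9]=[CH2:5])=[CH2:8]`. C5-C8 breaks and the ring opens. C5-C9 rises to a double bond, C2-C8 rises to a double bond, and C9-C2 drops to a single bond. C2 is thus one of the reacting atoms, and it is a neighbour of C8, one end of the breaking bond.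

What would one expect from these structures? The forecaster reasoned that the C5-C8 electrons would feed a growing diene at the transition state. It argued that a group able to communicate with that pi system should help the transition state more than the reactant. An aryl ring on C2 should give such conjugative help, and the meta cyano group should matter far less than the ring itself. The forecaster thought the cyanomethyl group would offer only inductive withdrawal. It concluded that the 3-cyanophenyl member would have the lower barrier, and it guessed a figure for the gap.

Energies are given in electronic energy at ωB97M-V/def2-TZVP//B3LYP-D3(BJ)/def2-SVP in the gas phase, unless something else is named, and a barrier is counted from the reactant at its lowest located minimum. For the direction of the difference, the blind forecast that the 3-cyanophenyl member would have the lower barrier holds: the barrier in electronic energy above the reactant at its lowest located minimum at ωB97M-V/def2-TZVP//B3LYP-D3(BJ)/def2-SVP in the gas phase for the 3-cyanophenyl member, 37.1 kcal/mol, is lower than that for the cyanomethyl member, 38.3 kcal/mol. The blind forecast of 1.5 kcal/mol for the gap by which the 3-cyanophenyl member would lie below the other, both barriers taken in electronic energy above the reactant at its lowest located minimum at ωB97M-V/def2-TZVP//B3LYP-D3(BJ)/def2-SVP in the gas phase, came out 0.3 kcal/mol too large, which counts as a hit. Put as one difference between the members, the barrier in electronic energy above the reactant at its lowest located minimum at ωB97M-V/def2-TZVP//B3LYP-D3(BJ)/def2-SVP in the gas phase of the cyanomethyl member lies 1.2 kcal/mol above that of the 3-cyanophenyl member.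

Next, open up the two transition states. The change was made on C2, a neighbour of C8, and the bond to ask about is the one that breaks, C5-C8. Bond orders are Wiberg bond orders in the IAO basis, at B3LYP-D3(BJ)/def2-SVP. On that bond, the two members are about the same in the C5-C8 distance and the share of its change in bond order that C5-C8 has made, all at the transition state. For the place of the saddle point on the path, the transition state is central in both members.

Where does each step end? The reaction energy in electronic energy between the separate, relaxed molecules of the two sides at ωB97M-V/def2-TZVP//B3LYP-D3(BJ)/def2-SVP in the gas phase for the 3-cyanophenyl member, -4.8 kcal/mol, is higher than that for the cyanomethyl member, -8.1 kcal/mol.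

Finally, take the method that produced the geometries. There, the barrier in electronic energy above the reactant at its lowest located minimum at B3LYP-D3(BJ)/def2-SVP in the gas phase for the cyanomethyl member, 36.5 kcal/mol, is higher than that for the 3-cyanophenyl member, 35.4 kcal/mol.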